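`C[C@@:4]1(c2ccncc2)[CH2:5][CH:2]=[N:6]1>>C/[C:4](c1ccncc1)=[N:6]\[CH:2]=[CH2:5]`

`C[C@@:4]1(c2ccccc2)[CH2:5][CH:2]=[N:6]1>>C/[C:4](c1ccccc1)=[N:6]\[CH:2]=[CH2:5]`

The two reactions drawn here belong to one class: read from left to right, each is a four-electron ring opening of a 1-azetine.

One change separates the two structures: the aryl group on C4 is a phenyl ring in the phenyl member and a 4-pyridyl ring in the 4-pyridyl member, where a ring nitrogen stands opposite the carbon attached to C4. Everything else is shared. Each reactant is a four-membered ring of three carbons and one nitrogen. Going round it, C4 is bonded to C5, C5 to C2, C2 to N6 by a double bond, and N6 back to C4. C4 also carries a methyl group and has no hydrogen; C5 is a methylene, and C2 carries one hydrogen. In both members one bond breaks, C5-C4, and no new bond forms between atoms that were apart. C5-C2 rises to a double bond, N6-C4 rises to a double bond, and C2-N6 drops to a single bond. The varied group sits directly on C4, an atom of the breaking bond. Each product is an open chain: a terminal methylene, C5, double-bonded to C2, then C2 singly bonded to N6, and N6 double-bonded to C4, which holds the methyl group and its member's aryl group.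

The geometries come from the gas phase for both media; the barriers are told in electronic energy, all of them at B3LYP-D3(BJ)/def2-SVP; both members' barriers are counted from the reactant at its lowest located minimum; a gap is called only where it is larger than 1.0 kcal/mol.

The barriers in the gas phase are 31.6 kcal/mol for the 4-pyridyl member and 30.4 kcal/mol for the phenyl member: the phenyl member has the lower one, by 1.2 kcal/mol.

In a conductor-like polarizable continuum model of acetonitrile the barrier is 32.3 kcal/mol for the 4-pyridyl member and 30.8 kcal/mol for the phenyl member, a gap of 1.5 kcal/mol with the phenyl member as the lower.

With the change of medium the 4-pyridyl member's barrier moves by +0.7 kcal/mol and the phenyl member's by +0.4 kcal/mol; with its sign, as the phenyl member's barrier less the 4-pyridyl member's, the gap reads -1.2 kcal/mol and then -1.5 kcal/mol: a move of 0.3 kcal/mol.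

Taking the counted pairs of the class together, 399 pairs of 336 reactions, barriers move by 0.4 kcal/mol in the median, gaps by 0.4 kcal/mol, each taken without its sign; in eight of ten pairs the gap moves by 0.9 kcal/mol at most; the order that is called in the gas phase, in 266 pairs, stands in the conductor-like model of acetonitrile in 248, is turned round in none and is too close to call in 18; this pair is one of those counted.

For a further pair of this class, the gap in the conductor-like model of acetonitrile is usually found within 0.9 kcal/mol of the gap in the gas phase; against a gap's 0.4 kcal/mol, a barrier's own median move is 0.4 kcal/mol: no more; none of these numbers says how accurate the continuum model is.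

With 0.3 kcal/mol, the move of this pair's gap lies within the 0.9 kcal/mol that eight of ten keep; the phenyl member has the lower barrier in the gas phase and in the conductor-like model of acetonitrile alike: the order holds.

How often such an estimate holds was counted on some computed cases of the class; for further cases it may hold less often.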